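Start with the groups that sit on the reacting atoms, and read them off the reaction as drawn: `C[N+:4](=[CH2:1])[N-:9]C(=O)C(F)(F)F.CC[C:6]#[CH:3]>>CC[C:6]1=[CH:3][N:9](C(=O)C(F)(F)F)[N:4](C)[CH2:1]1`. The step drawn here, read from left to right, is a 1,3-dipolar cycloaddition of an azomethine imine to an alkyne. What sits on the azomethine imine? C1 is a methylene end, doubly bonded to N4. N4 carries a methyl group and the formal positive charge, and it is singly bonded to N9. N9 carries the formal negative charge and a trifluoroacetyl group, bonded through its carbonyl carbon. And the alkyne? You are looking at a terminal alkyne: C3 is the terminal carbon and bears a hydrogen, and C6 carries the ethyl group. Which bonds change? Two bonds form, C1-C6 and N9-C3, so the methylene end meets the ethyl-bearing carbon and N9 meets the terminal carbon. C1-N4 drops to a single bond. C6-C3 is a triple bond in the alkyne and a double bond in the product. What do you get? You get a five-membered ring with its two nitrogens side by side and with no formal charges in the drawing. No structure was relaxed in a solvent model: each such model acts on the gas-phase geometries as they are; each barrier stands above the separated molecules; every barrier here is an electronic energy at B3LYP-D3(BJ)/def2-SVP. In the gas phase this step's barrier is 7.6 kcal/mol; in a conductor-like polarizable continuum model of acetonitrile it is 11.2 kcal/mol; that makes a shift of +3.6 kcal/mol. With 187 steps of this class counted, the shift of the barrier has +3.1 kcal/mol as its median and +1.7 kcal/mol to +5.7 kcal/mol as the span of eight in ten; this step, itself counted, lies within that span. If a further step of this class is in question, to get the barrier in the conductor-like model of acetonitrile, add 3.1 kcal/mol to the one in the gas phase; the margin that goes with the estimate is 2.6 kcal/mol, the span's greatest distance from the median; such a margin leaves the continuum model's own error aside; more than half of the median shift is margin here (2.6 kcal/mol of 3.1 kcal/mol): the direction carries to a further step, the size much less so. For the step at hand, 7.6 kcal/mol plus 3.1 kcal/mol gives 10.7 kcal/mol; the calculation in the conductor-like model of acetonitrile gives 11.2 kcal/mol; the gap, 0.5 kcal/mol, lies inside the margin; with nothing added the gap would be 3.6 kcal/mol.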